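Question: for the reaction `C[C:8]1=[N+:7]([O-:6])CCC1.C/[CH:5]=[CH:9]\CC#N>>C[C@:8]12CCC[N:7]1[O:6][C@H:5](C)[C@@H:9]2CC#N`, how high is the barrier and what does the transition state look like?

The forecaster saw the structures, the bonds that change, the level and the medium, and it saw no number of the calculation. As drawn, from left to right, this step is a 1,3-dipolar cycloaddition of a nitrone to an alkene. Partner A is `C[C:8]1=[N+:7]([O-:6])CCC1`, which bears O6, N7 and C8, and partner B is `C/[CH:5]=[CH:9]\CC#N`, which bears C5 and C9. Partner A contains a five-membered ring. In that ring C8 bears a methyl group and is double-bonded to N7, which carries O6. In partner B, C5 bears a methyl group and C9 a cyanomethyl group, and the two carbons share a cis double bond. Two bonds form, C8-C9 and O6-C5, while C8-N7 and C9-C5 each drop to a single bond.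

The forecaster reasoned that C8-C9 joins two substituted carbons and creates a quaternary centre. It expected that bond to be the longer of the two forming bonds at the saddle point. The forecaster thought the small oxygen end should add readily to C5, and it expected O6-C5 to be the shorter bond. The forecaster judged the alkene to be unactivated. It reasoned that the cyano group stands one carbon removed and should polarize the double bond only mildly. It expected no strong help from polarization in lowering the barrier. The forecaster pictured both forming bonds as stretched yet clearly engaged, and it concluded that the transition state would be central.

Now the saddle point itself, which has the exo shape and a single imaginary frequency of 416i cm-1. Take C8-C9: the optimised structure has a C8-C9 distance of 2.21 Å at the transition state. The forecast of 2.30 Å for C8-C9 was 0.09 Å too long, which counts as a hit. On the oxygen side, the same structure has an O6-C5 distance of 2.01 Å. The forecast of 2.05 Å for O6-C5 was 0.04 Å too long, which counts as a hit. For scale, the product has a C8-C9 distance of 1.57 Å at the product end of the path and an O6-C5 distance of 1.44 Å.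

The next question concerns the progress of each bond. Charges are IAO charges and bond orders are Wiberg bond orders in the IAO basis, at B3LYP-D3(BJ)/def2-SVP. The new bonds show a bond order of 0.39 for C8-C9 at the transition state and a bond order of 0.40 for O6-C5. The two drawn double bonds stand at a bond order of 1.29 for C8-N7 and a bond order of 1.43 for C9-C5. C8-C9 has made 42% of its change in bond order, and O6-C5 has made 43% of its change in bond order. The structure has a synchronicity of 0.99 at the transition state. Along the path the bonds change in one stage, and along the path O6-C5 and C8-C9 change together. The blind forecast that the transition state would be central holds: the saddle point is central.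

The energies come next. The setting, unless another is named: electronic energy, PBE0-D3(BJ)/def2-TZVP//B3LYP-D3(BJ)/def2-SVP, the gas phase, with a barrier measured from the complex of the two partners. Turning to the frontier orbitals of the two partners, the gap from the HOMO of partner B to the LUMO of partner A at B3LYP-D3(BJ)/def2-SVP, 7.2 eV, is larger than the gap from the HOMO of partner A to the LUMO of partner B at B3LYP-D3(BJ)/def2-SVP, 5.3 eV. In the flow of charge, partner A has given up 0.04 e of charge at the transition state, and partner B has taken up 0.04 e of charge at the transition state. Reaching the saddle-point geometry has a price for each partner: the electronic distortion energy of partner B at B3LYP-D3(BJ)/def2-SVP in the gas phase, 13.6 kcal/mol, is smaller than that of partner A, 19.8 kcal/mol. Against this stands an electronic interaction energy of -25.3 kcal/mol between the two distorted partners at the transition state at B3LYP-D3(BJ)/def2-SVP in the gas phase. Over the whole step the calculation arrives at a reaction energy of -17.1 kcal/mol between the minima at the two ends of the path, in electronic energy at PBE0-D3(BJ)/def2-TZVP//B3LYP-D3(BJ)/def2-SVP in the gas phase.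

That leaves the height of the barrier: keeping the structures of the saddle point and of the minima on both sides as B3LYP-D3(BJ)/def2-SVP gave them, the barrier in electronic energy above the complex of the two partners in the gas phase is 19.9 kcal/mol at B3LYP-D3(BJ)/def2-SVP, 19.8 kcal/mol at M06-2X/6-31G(d), 22.9 kcal/mol at M06-2X/def2-TZVP, 24.5 kcal/mol at ωB97X-D/def2-TZVP and 21.0 kcal/mol at PBE0-D3(BJ)/def2-TZVP. The blind forecast of 17.0 kcal/mol for the barrier in electronic energy above the complex of the two partners at PBE0-D3(BJ)/def2-TZVP//B3LYP-D3(BJ)/def2-SVP in the gas phase was 4.0 kcal/mol too low.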